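The question: for the reaction `COC(=O)C[N+:8](=[CH2:2])[O-:5].CC(=O)N[CH:3]=[CH2:6]>>COC(=O)C[N:8]1[CH2:2][CH2:6][C@@H:3](NC(C)=O)[O:5]1`, which bonds change, where on the path does the transition state lie, and how high is its barrier?

The reactant end of the path holds two molecules. One of them is `COC(=O)C[N+:8](=[CH2:2])[O-:5]`. Its N8 carries a formal positive charge and is joined by a double bond to the methylene carbon C2, by a single bond to the oxygen O5, which carries a formal negative charge, and by a single bond to a methylene group that leads on to the methyl ester. The other is `CC(=O)N[CH:3]=[CH2:6]`. Its C3 bears the nitrogen of the acetamido group and is joined by a double bond to the terminal carbon C6.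

The step drawn here, read from left to right, is a 1,3-dipolar cycloaddition of a nitrone to an alkene.

The labels show what has to happen. C2 ends up bonded to C6, and O5 ends up bonded to C3, so two bonds form: C2-C6 and O5-C3. In the drawn product, `COC(=O)C[N:8]1[CH2:2][CH2:6][C@@H:3](NC(C)=O)[O:5]1`, C2-N8 drops to a single bond, and C6-C3 drops to a single bond. The drawn product holds a five-membered ring. N8 carries no formal charge there, and O5 carries none either. The acetamido group stays on C3, and the side chain with the ester group stays on N8. C2 and C6 are methylene carbons on the product side, and C2-C6 links them. The ester group and the acetyl part of the amide are drawn alike on both sides of the arrow.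

What follows is electronic energy at B3LYP-D3(BJ)/def2-SVP in the gas phase, with each barrier counted from the complex of the two partners, wherever nothing else is named. Bond orders are Wiberg bond orders in the IAO basis.

The pairs to watch are C2 with C6 and O5 with C3. The point at 2% of the stretch of the path in which the bonds change has an electronic energy at B3LYP-D3(BJ)/def2-SVP in the gas phase of 3.5 kcal/mol above the complex of the two partners, with 2.70 Å for C2-C6 (bond order 0.07), 2.60 Å for O5-C3 (0.05).

Where does the transition state lie? The transition state lies at 42% of the stretch of the path in which the bonds change.

How high is the barrier? The calculation gives an 11.7 kcal/mol barrier above the complex of the two partners, in electronic energy at B3LYP-D3(BJ)/def2-SVP in the gas phase. Beside it stands a 16.7 kcal/mol barrier above the complex of the two partners, in electronic energy at ωB97M-V/def2-TZVP//B3LYP-D3(BJ)/def2-SVP in the gas phase.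

Is this transition state early or late? Early or late is judged here by the bond orders: on average the two forming bonds have come 36% of their way at the transition state (early under 40%, late over 60%), which makes it early; the place on the way, in per cent of the stretch, is a second measure. Along the path the bonds change in one stage.

The pairs C2 with C6 and O5 with C3 come up once more. The point at 97% of the stretch of the path in which the bonds change has an electronic energy at B3LYP-D3(BJ)/def2-SVP in the gas phase of 18.7 kcal/mol below the complex of the two partners, with 1.56 Å for C2-C6 (bond order 0.97), 1.61 Å for O5-C3 (0.81). At 97% of that stretch the path is not yet at its end: the energy there lies 5.2 kcal/mol above the minimum at the product end of the path. The step has a reaction energy that comes to -23.9 kcal/mol between the minima at the two ends of the path, in electronic energy at B3LYP-D3(BJ)/def2-SVP in the gas phase.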